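What could the forecaster see, and what was hidden from it? It saw two drawn molecules, one drawn product, and the bonds that change. It saw no energy, no distance and no orbital. To name the players: partner A is `[CH2:2]=[CH:5][C:7](=[CH2:6])C#N`, which bears C2, C5, C6 and C7, and partner B is `C=C[CH:1]=[O:4]`, which bears C1 and O4. The product `C=C[C@H:1]1[CH2:6][C:7](C#N)=[CH:5][CH2:2][O:4]1` is a ring of six atoms with one oxygen in it. Read off the drawings, C6-C1 forms and C2-O4 forms. C7-C5 rises to a double bond, while C6-C7, C5-C2 and C1-O4 each drop to a single bond.

How high would the climb be? The forecaster reasoned that the cyano group drains the four-carbon unit of electron density. It thought that the carbonyl partner is poor in electrons as well, so that neither molecule would be a good donor. With weak orbital overlap the barrier was expected to be high for a ring closure of this kind.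

Which of the new bonds would be further closed at the saddle point? The forecaster judged the oxygen to be a reluctant nucleophile toward the end of the four-carbon unit. It expected the carbon-carbon contact to develop sooner, and it expected the carbon-oxygen contact to stay the longer of the two.

Where on the path would the saddle point lie? The forecaster argued that a high barrier should place the transition state midway along the path.

Geometry has to be settled before anything else. The optimised saddle point, a ring of six reacting atoms in the exo arrangement, has C6-C1 at 2.13 Å at the transition state. On that carbon-carbon distance, the forecast of 2.04 Å for C6-C1 was 0.09 Å too short, which counts as a hit. What of the contact to oxygen? The same structure has C2-O4 at 1.95 Å. The forecast of 2.18 Å for C2-O4 was 0.23 Å too long.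

A distance alone does not tell how much of a bond exists, and a measure of bonding must be agreed on: the bond orders are of Wiberg's kind, in the IAO basis and the charges are IAO charges, at B3LYP-D3(BJ)/def2-SVP. By that measure C6-C1 has made 42% of its change in bond order at the transition state, and C2-O4 has made 41% of its change in bond order. The calculation also finds a synchronicity of 0.99 at the transition state. As to the place of the saddle point on the path, the blind forecast that the transition state would be central holds: this is a central transition state.

Do the orbital energies single out one direction of donation? Computed for the separate molecules are a gap of 5.3 eV from the HOMO of partner A to the LUMO of partner B at B3LYP-D3(BJ)/def2-SVP and a gap of 5.1 eV from the HOMO of partner B to the LUMO of partner A at B3LYP-D3(BJ)/def2-SVP. At the saddle point itself, partner A has given up 0.15 e of charge at the transition state.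

Only the energy remains, and an energy needs its convention: what follows is electronic energy at ωB97M-V/def2-TZVP on geometries from B3LYP-D3(BJ)/def2-SVP in the gas phase wherever nothing else is named, with each barrier counted from the separated molecules. The ring closure ends at a reaction energy in electronic energy between the separate, relaxed molecules of the two sides at ωB97M-V/def2-TZVP//B3LYP-D3(BJ)/def2-SVP in the gas phase that comes to -25.9 kcal/mol. The climb to the saddle point comes out as a 28.7 kcal/mol barrier in electronic energy above the separated molecules at ωB97M-V/def2-TZVP//B3LYP-D3(BJ)/def2-SVP in the gas phase. For this height, the blind forecast of 28.0 kcal/mol for the barrier in electronic energy above the separated molecules at ωB97M-V/def2-TZVP//B3LYP-D3(BJ)/def2-SVP in the gas phase was 0.7 kcal/mol too low, which counts as a hit.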